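What can be trusted before any calculation? Only the drawing: `N#CC[C:9]1=[CH:4][C@H:3]([SiH3:2])[CH:5]=[CH:7]1>>N#CC[C:9]1=[CH:7][C@@H:5]([SiH3:2])[CH:3]=[CH:4]1`. The silyl group sits on C3 on the left and on C5 on the right. The cyanomethyl group stays on C9 throughout, and C9 is bonded to C4 and C7 on both sides. The Si2-C3 bond breaks and the Si2-C5 bond forms. C3-C4 and C7-C9 each rise to a double bond, and C5-C7 and C9-C4 each drop to a single bond.

The step drawn here, read from left to right, is a [1,5]-sigmatropic shift of a silyl group around a cyclopentadiene ring.

What should such a move cost? The forecaster reasoned that silicon had large, diffuse valence orbitals and a long, relatively weak bond to carbon. It argued that silicon could tolerate a bridged geometry. The forecaster reasoned that a methylene would insulate the cyano group from the ring. It concluded that the barrier should be that of an unperturbed silyl shift on this ring. The forecaster also reasoned that the substitution pattern would be the same on both sides, and it expected the two sides to have equal energy.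

What exactly is being counted? Barriers are counted from the reactant at its lowest located minimum; unless something else is named they are given in electronic energy, in the gas phase, at ωB97M-V/def2-TZVP//B3LYP-D3(BJ)/def2-SVP. How high is the saddle point, then? The calculation gives a 13.4 kcal/mol barrier in electronic energy above the reactant at its lowest located minimum at ωB97M-V/def2-TZVP//B3LYP-D3(BJ)/def2-SVP in the gas phase. The blind forecast of 15.0 kcal/mol for the barrier in electronic energy above the reactant at its lowest located minimum at ωB97M-V/def2-TZVP//B3LYP-D3(BJ)/def2-SVP in the gas phase was 1.6 kcal/mol too high, which counts as a hit.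

Is that bare electronic figure the one to quote? Zero-point energy brings a 13.3 kcal/mol barrier in electronic energy with zero-point energy above the reactant at its lowest located minimum at ωB97M-V/def2-TZVP//B3LYP-D3(BJ)/def2-SVP in the gas phase. Enthalpy offers a 12.9 kcal/mol barrier in enthalpy above the reactant at its lowest located minimum at ωB97M-V/def2-TZVP//B3LYP-D3(BJ)/def2-SVP in the gas phase. Free energy then shows a 13.6 kcal/mol barrier in free energy (harmonic, 1 atm) above the reactant at its lowest located minimum at ωB97M-V/def2-TZVP//B3LYP-D3(BJ)/def2-SVP in the gas phase.

A free energy for dissolved molecules has as its standard state a fixed concentration of solute rather than a fixed pressure of gas. That change of reference brings a 13.6 kcal/mol barrier in free energy (harmonic, 1 M) above the reactant at its lowest located minimum at ωB97M-V/def2-TZVP//B3LYP-D3(BJ)/def2-SVP in the gas phase. A different treatment of the low modes yields a 13.8 kcal/mol barrier in free energy (low modes after Grimme, 1 atm) above the reactant at its lowest located minimum at ωB97M-V/def2-TZVP//B3LYP-D3(BJ)/def2-SVP in the gas phase. With both changes in place, the calculation arrives at a 13.8 kcal/mol barrier in free energy (low modes after Grimme, 1 M) above the reactant at its lowest located minimum at ωB97M-V/def2-TZVP//B3LYP-D3(BJ)/def2-SVP in the gas phase.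

Does the answer depend on the method? On the geometries optimised at B3LYP-D3(BJ)/def2-SVP, the saddle point's and those of the minima on both sides, the barrier in electronic energy above the reactant at its lowest located minimum in the gas phase comes to 14.7 kcal/mol at B3LYP-D3(BJ)/def2-SVP, 13.0 kcal/mol at M06-2X/6-311+G(d,p), 12.4 kcal/mol at M06-2X/def2-TZVP, 14.7 kcal/mol at ωB97X-D/def2-SVP and 13.4 kcal/mol at ωB97M-V/def2-TZVP. How far does each method stand from the level of the geometries? In electronic energy in the gas phase, the change from B3LYP-D3(BJ)/def2-SVP to M06-2X/6-311+G(d,p)//B3LYP-D3(BJ)/def2-SVP lowers the barrier, counted from the reactant at its lowest located minimum, by 1.7 kcal/mol. Next, in electronic energy in the gas phase, the change from B3LYP-D3(BJ)/def2-SVP to M06-2X/def2-TZVP//B3LYP-D3(BJ)/def2-SVP lowers the barrier, counted from the reactant at its lowest located minimum, by 2.3 kcal/mol. Finally, in electronic energy in the gas phase, the change from B3LYP-D3(BJ)/def2-SVP to ωB97X-D/def2-SVP//B3LYP-D3(BJ)/def2-SVP moves the barrier, counted from the reactant at its lowest located minimum, by 0.1 kcal/mol, which counts as about the same.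

Where does the step lead? The path ends with a 0.0 kcal/mol reaction energy in electronic energy between the minima at the two ends of the path at ωB97M-V/def2-TZVP//B3LYP-D3(BJ)/def2-SVP in the gas phase. The geometry's own level shows a 0.0 kcal/mol reaction energy in electronic energy between the minima at the two ends of the path at B3LYP-D3(BJ)/def2-SVP in the gas phase. The separate molecules show a 0.0 kcal/mol reaction energy in electronic energy between the separate, relaxed molecules of the two sides at ωB97M-V/def2-TZVP//B3LYP-D3(BJ)/def2-SVP in the gas phase. The blind forecast of 0.0 kcal/mol for the reaction energy in electronic energy between the separate, relaxed molecules of the two sides at ωB97M-V/def2-TZVP//B3LYP-D3(BJ)/def2-SVP in the gas phase was exactly right, which counts as a hit.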